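`C[N:1]=[C:3]=Nc1ccco1.[O:9]=[CH:5][OH:2]`

C3, the central carbon of the carbodiimide `C[N:1]=[C:3]=Nc1ccco1`, stands between two nitrogens: N1 carries a methyl group, and the other nitrogen carries a furan ring, joined through the ring carbon next to the ring oxygen. The partner is formic acid `[O:9]=[CH:5][OH:2]`, whose carbon C5 bears one hydrogen, the carbonyl oxygen O9 and the hydroxyl oxygen O2, and O2 holds H2. The reaction as drawn is `C[N:1]=[C:3]=Nc1ccco1.[O:9]=[CH:5][OH:2]>>C[NH:1]/[C:3](=N/c1ccco1)[O:9][CH:5]=[O:2]`. As drawn, from left to right, this step is an addition of a carboxylic acid to a carbodiimide over a ring of six, giving the O-acylisourea. Two bonds form and one breaks: the O2-H2 bond breaks, H2 is taken up by N1 in the new N1-H2 bond, and O9 attaches to C3 in the new C3-O9 bond. N1-C3 drops to a single bond. Within the acid unit, O9-C5 drops to a single bond and C5-O2 rises to a double bond, and the two oxygens exchange their roles. In the product `C[NH:1]/[C:3](=N/c1ccco1)[O:9][CH:5]=[O:2]`, N1 bears the former H2 beside its methyl group, and C3 bears a formyl group through O9, with O2 as the carbonyl oxygen. Electronic energies in the gas phase, barriers from the separated molecules; both levels on geometries from B3LYP-D3(BJ)/def2-SVP. Between M06-2X/def2-TZVP and ωB97M-V/def2-TZVP this step's barrier moves by -1.4 kcal/mol: from 11.5 kcal/mol to 10.1 kcal/mol. The median move among 53 steps of its class computed alike is -1.3 kcal/mol; eight of ten moves range from -1.7 kcal/mol to -1.0 kcal/mol: this step lies inside that span. The barrier at ωB97M-V/def2-TZVP of a next step computed alike is estimated by its barrier at M06-2X/def2-TZVP with the class's median added, give or take 0.4 kcal/mol: in the class itself that held for eight of ten or more of the steps. Left as it stands, this step's 11.5 kcal/mol at M06-2X/def2-TZVP lies 1.4 kcal/mol from its barrier at ωB97M-V/def2-TZVP; after the median is added the sum, 10.2 kcal/mol, stands 0.1 kcal/mol away, within the allowance. None of the 53 steps counted is this step.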